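`N[C@@H:4]1[O:6][C:5](=O)[CH2:1]1`

An amino group and one hydrogen sit on C4, two hydrogens on C1 and an exocyclic carbonyl oxygen on C5 in the reaction as drawn, `N[C@@H:4]1[O:6][C:5](=O)[CH2:1]1>>N[CH:4]=[O:6].O=[C:5]=[CH2:1]`. In this step a carbon-carbon bond breaks, a carbon-oxygen bond breaks, a carbon-carbon single bond becomes a double bond and a carbon-oxygen single bond becomes a double bond; the steps of its class, steps that start from one molecule, taken from two public data sets and computed anew, all share this pattern of bonds between the same elements. Membership goes by the changing bonds and by which of them share an atom, not by what else the molecule bears; the largest member has 9 non-hydrogen atoms. The reactant is a four-membered lactone, and its ring runs from C4 through O6, C5 and C1 back to C4. C4 carries two heteroatoms, the ring oxygen O6 and the nitrogen of the amino group. C5 is the carbonyl carbon of the ester group, bonded to O6 and to the methylene carbon C1. C1 bears only its two hydrogens and links C5 to C4. The step starts from this one molecule and ends in two. C4-C1 breaks and C5-O6 breaks, and these two bonds share no atom. At the saddle point the reacting atoms C1, C4, C5 and O6 form a ring of four atoms. C4-O6 rises to a double bond, and C1-C5 rises to a double bond. The products are formamide, `N[CH:4]=[O:6]`, whose C4 now bears the amino group, one hydrogen and O6, and ketene, `[CH2:1]=[C:5]=O`, whose C1 now bears two hydrogens and whose C5 now bears the carbonyl oxygen. Barriers from the minimum at the reactant end of the path, in electronic energy, in the gas phase, on geometries optimised at B3LYP-D3(BJ)/def2-SVP. This step's barrier is 38.7 kcal/mol at B3LYP/def2-SVP and 38.5 kcal/mol at B3LYP-D3(BJ)/def2-SVP: it moves by -0.2 kcal/mol. The 99 steps of its class computed alike show -0.5 kcal/mol in the median for that change, eight of ten between -0.8 kcal/mol and -0.2 kcal/mol: this step lies at the upper edge of that span. What carries over to a next step computed alike is the barrier at B3LYP/def2-SVP plus the class's median, with an allowance of 0.3 kcal/mol, as an estimate of the barrier at B3LYP-D3(BJ)/def2-SVP: the sum lay that near in eight of ten or more of the steps counted. Left as it stands, this step's 38.7 kcal/mol at B3LYP/def2-SVP lies 0.2 kcal/mol from its barrier at B3LYP-D3(BJ)/def2-SVP; the sum with the median, 38.2 kcal/mol, is 0.3 kcal/mol off, within the allowance; on this step the median added makes the miss larger, not smaller. This step is one of the 99 steps counted.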